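`CO[C:8]1=[CH:9][C:6](=O)[C@@H:5]1OC(F)(F)F`

The bond that has to break is C6-C5, and it is the only bond lost in this step: no two atoms that stand apart in the reactant are joined in the product. Three further bonds keep their atoms and change their order. C6-C9 rises to a double bond, C8-C5 rises to a double bond, and C9-C8 drops to a single bond. The whole reaction, with its labels, is `CO[C:8]1=[CH:9][C:6](=O)[C@@H:5]1OC(F)(F)F>>CO/[C:8]([CH:9]=[C:6]=O)=[CH:5]/OC(F)(F)F`.

The reactant, `COC1=CC(=O)[C@@H]1OC(F)(F)F`, is a four-membered carbocycle with one ketone carbonyl and one ring double bond.

Its ring runs from C8 to C9, on to C6 and C5, and back to C8. C6 is the ketone carbon, and its neighbours in the ring are C9 and C5. C9 bears one hydrogen. C8 bears a methoxy group, bound through oxygen. C5 is the saturated ring carbon: it carries one hydrogen and a trifluoromethoxy group, also bound through oxygen, and it is the one stereocentre of the molecule. The two oxygen substituents therefore stand on neighbouring ring atoms, C8 and C5, and the ketone carbon is directly bonded to the carbon that bears the trifluoromethoxy group.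

The product, `CO/[C:8]([CH:9]=[C:6]=O)=[CH:5]/OC(F)(F)F`, is open-chain, with an unbranched carbon backbone that runs from C6 through C9 and C8 to C5. At one end, C6 is bound only to its oxygen and to C9, with a double bond to each, and C9 keeps its hydrogen. The methoxy group stays on C8, and the trifluoromethoxy group stays on C5, which keeps its hydrogen and is now the alkene carbon at the other end of the chain. As drawn, the two oxygen substituents lie on opposite sides of the C8-C5 double bond.

For this reaction's class there is a card, counted over 35 reactions that we computed ourselves; as drawn, each is an electrocyclic ring opening of a cyclobutenone to a vinylketene, and each has a path that joins its two ends; all of them are computed here along the path that forms the new stereogenic double bond in the (E) form, have a group bound through O, N, S or Se as their varied group, and have 12 to 16 non-hydrogen atoms in all. The level is ωB97M-V/def2-TZVP//B3LYP-D3(BJ)/def2-SVP in the gas phase, the energies are electronic, and a barrier counts from the minimum at the reactant end of the path. The card's median barrier is 28.8 kcal/mol, and eight of ten of its barriers lie between 22.3 kcal/mol and 35.6 kcal/mol. With each member left out in turn, the median of the others misses its barrier by 4.4 kcal/mol on the mean and comes within two kcal/mol for 31% of them. Left out in its turn, this reaction is given 28.7 kcal/mol. Computed for this reaction itself, the barrier is 32.6 kcal/mol. That lies inside the span of the card's middle eight tenths. The estimate came out 3.9 kcal/mol too low, a miss about as large as the card's mean error of 4.4 kcal/mol. At the saddle point, for C6-C5 eight of ten of the card's reactions have 2.11 Å to 2.20 Å, the card estimates 2.15 Å, and the calculation gives 2.19 Å. Judged by how far the bond changes have come, the transition state is late.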